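What comes to mind first on seeing `c1c(cccc1)/C=C/CN(Cc1cccc2ccccc21)C[CH:8]=[CH2:2].C1CCCCC1[C:7]#[N+:5][O-:3]>>C1([C:7]2[CH2:2][C@@H:8](CN(Cc3c4ccccc4ccc3)C/C=C/c3ccccc3)[O:3][N:5]=2)CCCCC1`?

The forecaster thought of the C2-C8 double bond as that of a simple terminal olefin. It reasoned that the neutral amine nitrogen would pull only weakly on that bond. The forecaster was given the drawings, the bonds that change, the method and the questions, and no number.

What is drawn on the two sides? C2 is the terminal methylene carbon of the allyl arm, and C8 is its inner alkene carbon, joined to the methylene group on nitrogen. C7 carries the cyclohexyl ring and is triply bonded to N5, which is bonded to O3. Two bonds form, C2-C7 and C8-O3, and C2-C8 turns into a single bond, while C7-N5 turns into a double bond. The product holds a new five-membered ring in which oxygen is bonded to nitrogen. The styryl arm and the naphthylmethyl group are drawn the same on both sides.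

Read left to right, the step is a cycloaddition of a nitrile oxide to a terminal alkene.

How high should the barrier be? The forecaster reasoned that the main cost would be bending the linear nitrile oxide and stretching the alkene. It expected bond formation to repay part of that cost. The forecaster judged nitrile oxides to be reactive partners. It reasoned that dispersion contacts with the aryl groups would bind the two partners and would raise the barrier.

How should the two new bonds compare at the transition state? The forecaster expected C2-C7 at the terminal carbon to be the shorter contact. C8-O3 at the substituted carbon should be the longer one. It reasoned that oxygen's smaller radius would favour a shorter contact, but that slower bond formation would lengthen it.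

What does the calculation say? The source of the energies and structures is OrbMol v2, which is a neural network potential. The potential stands in for ωB97M-V/def2-TZVPD. A small network taught on related steps at the potential's target DFT level corrected both geometries and energies. Here gas-phase electronic energy is meant, counted from the complex of the two partners.

The calculation assigns the step a barrier that comes to 23.0 kcal/mol. The blind forecast of 15.0 kcal/mol for the barrier was 8.0 kcal/mol too low. One conformer and arrangement of the partners was followed, and a lower one may exist.

How much energy separates the two sides? This step has a -36.6 kcal/mol reaction energy between the minima at either end.

How far have the bonds changed at the saddle point? Here GFN2-xTB yielded charges and Wiberg bond orders. The two new bonds show a C2-C7 bond order of 0.29 at the transition state and a C8-O3 bond order of 0.20. The optimised structure shows a C2-C8 bond order of 1.67, a C7-N5 bond order of 2.08 and an N5-O3 bond order of 1.36. As for the two molecules, the substrate has given up electron density at the transition state, and the cyclohexyl nitrile oxide has taken up electron density at the transition state.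

What lengths do the two new bonds have? For the carbon-carbon bond, the product shows C2-C7 measuring 1.51 Å at the path's product end, and the transition state shows C2-C7 measuring 2.13 Å in the transition state. The forecast of 2.20 Å for C2-C7 was 0.07 Å too long. For the carbon-oxygen bond, the product shows a C8-O3 separation of 1.44 Å in the path's last minimum, and the transition state shows C8-O3 at 2.29 Å in the transition state. The guess of 2.40 Å for C8-O3 proved 0.11 Å too long.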